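Begin with the bonds that form and break, and keep this step before you: `CN1C[C:2](=[O:6])c2ccccc2S1(=O)=O.[MnH:4]<-1<-2(<-[C-]#[O+])(<-[C-]#[O+])<-[P:7](CC[NH:3]1CC[P:1]2(C(C)C)C(C)C)(C(C)C)C(C)C>>CN1C[C@@H:2]([O-:6])c2ccccc2S1(=O)=O.[Mn+:4]<-1<-2(<-[P:1](CC[NH:3]2CC[P:7]1(C(C)C)C(C)C)(C(C)C)C(C)C)(<-[C-]#[O+])<-[C-]#[O+]`. In the drawing C2-H4 forms while Mn4-H4 breaks. Behind both geometries and energies stands a neural network potential named OrbMol v2. What kind of step do you have here? The step is a hydride transfer from manganese to a carbonyl carbon, which gives an ion pair. What sits on the metal? In the starting complex Mn4 holds two carbon monoxide ligands and an amine pincer with two diisopropylphosphino arms. Within that pincer, N3 carries H3, and a two-carbon bridge joins it to each of P1 and P7. H4 is the hydride on Mn4.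

Now turn to the partner. C2 carries O6 as a ketone inside a six-membered ring. On one side of C2 stands a methylene group leading to a nitrogen with a methyl group. On the other stands a fused benzene ring, and a sulfonyl group links that benzene ring to the same nitrogen. In the end drawing, O6 carries the negative charge, Mn4 carries the positive charge, and C2 is a stereocentre.

The drawing leaves you some questions. Which spin state do you work in? Does H3 stay on N3? Do the two ions drift apart? Does H4 let go of Mn4 entirely?

First, the reactant form. At the start the two molecules make up one complex. The complex was treated as a singlet throughout. No bond lengths are given for the start and the end, as too few were checked.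

On to the transition state. C2-H4 measures 1.65 Å in the transition structure, and Mn4-H4 comes to 1.74 Å at the saddle. The angle Mn4-H4-C2 measures 143° in the transition state, and at the saddle point O6-C2 reads 1.24 Å. At the transition state O6···H3 reads 2.14 Å, and N3-H3 is 1.02 Å at the transition state. What holds the metal at this point? Mn4-N3 is 2.13 Å at the transition state, Mn4-P7 is 2.28 Å at the saddle point. At the saddle point Mn4-P1 reads 2.34 Å.

Last comes the product form. At the end H3 is still on N3 and holds O6, and the two ions lie together as a pair. At the end H4 still bridges to Mn4, although the drawing gives no bond. OrbMol v2 was fitted to ωB97M-V/def2-TZVPD; a small network taught at that level on similar steps corrected its electronic energies. Now you can read the energies. The measure is gas-phase electronic energy, from the first minimum. The climb ends at a saddle point 9.1 kcal/mol above the start. The barrier starts from a single arrangement and conformer of the partners, and a lower one may exist. The end lies 2.7 kcal/mol above the start, and the ion pair faces a return barrier of 6.4 kcal/mol. Electronic energies hold no zero-point energy, while a hydrogen moves in this step.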